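Given `CO[CH:8]=[C:9]=O.CC(C)[CH:2]=[C:5]=O>>CO[C@@H:8]1[C:9](=O)[C@H:2](C(C)C)[C:5]1=O`, which bonds are made and changed between the labelled atoms, and what does each reacting atom bear in the product?

As drawn, from left to right, this step is a [2+2] cycloaddition of two ketenes to a cyclobutane-1,3-dione.

Two bonds have to be made, C8-C5 and C9-C2. Of the bonds already present, none is lost: C8-C9 drops to a single bond, and C2-C5 drops to a single bond.

Each reactant is a chain of two carbons and one oxygen joined by two cumulated double bonds. In the ketene `CO[CH:8]=[C:9]=O`, C8 is the terminal carbon: it bears one hydrogen and a methoxy group, attached through the methoxy oxygen. C9 is the central carbon of this ketene, doubly bonded to C8 and to its oxygen, and it bears nothing else. In the ketene `CC(C)[CH:2]=[C:5]=O`, C2 is the terminal carbon: it bears one hydrogen and an isopropyl group. C5 is the central carbon of this ketene, doubly bonded to C2 and to its oxygen.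

Each new bond joins the terminal carbon of one ketene to the central carbon of the other: C8, which bears the methoxy group, pairs with C5, and C2, which bears the isopropyl group, pairs with C9. The two central carbons stay unbonded to each other, and so do the two terminal carbons.

The product `CO[C@H:8]1[C:5](=O)[C@@H:2](C(C)C)[C:9]1=O` has a new four-membered ring of C8, C9, C2 and C5, all joined by single bonds. C9 and C5 now each carry their oxygen as a carbonyl group and alternate around the ring with C8 and C2. C8 bears its hydrogen and methoxy group, C2 its hydrogen and isopropyl group, and both are stereocentres as drawn.

Counted from the separated molecules; in this class two molecules meet at the saddle point; all at B3LYP-D3(BJ)/def2-SVP in the gas phase, the geometries and harmonic frequencies too.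

Vibrations keep half a quantum each even at absolute zero: the zero-point energy; its change on the way to the saddle point goes into the barrier.

In electronic energy 9.3 kcal/mol, with zero-point energy 10.4 kcal/mol: this reaction's correction comes to +1.1 kcal/mol.

99 reactions of the class are counted: their median correction is +1.2 kcal/mol, and four of five run from +0.7 kcal/mol to +1.7 kcal/mol.

Adding 1.2 kcal/mol to the electronic barrier of each of these reactions gave the one with zero-point energy to within 0.5 kcal/mol in at least four cases in five: the margin to keep.

Here: 10.5 kcal/mol by the sum, 10.4 kcal/mol by the calculation: 0.1 kcal/mol apart, inside the margin.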